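`CC(=O)/[CH:7]=[N+:9](/C)[O-:1].N#CC[N:5]=[CH2:6]`

C7-N5 and O1-C6 are the two bonds that have to be made in `CC(=O)/[CH:7]=[N+:9](/C)[O-:1].N#CC[N:5]=[CH2:6]>>CC(=O)[C@@H:7]1[N:9](C)[O:1][CH2:6][N:5]1CC#N`. No bond breaks as drawn. C7-N9 drops to a single bond, and N5-C6 drops to a single bond.

As drawn, from left to right, this step is a 1,3-dipolar cycloaddition of a nitrone to an imine.

On the left stand two molecules. In one, C7 carries the acetyl group and a hydrogen and is double-bonded to N9. N9 carries a methyl group and O1, with a positive formal charge on N9 and a negative one on O1. In the other molecule, N5 carries the cyanomethyl group and is double-bonded to the methylene end C6. On the right the formal charges are gone, C7 is joined to N9 and N5, O1 is joined to N9 and C6, and a ring of five atoms has closed.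

What shape does the saddle point take? The calculation has it exo, with the cyanomethyl group on N5 pointing away from N9. It is also s-trans, with the oxygen of the carbonyl group on C7 on the side of its bond to C7 away from C7-N9.

How high is the climb to that saddle point, and from what is it counted? For this step, the level is ωB97M-V/def2-TZVP//B3LYP-D3(BJ)/def2-SVP in the gas phase, the energies are given in electronic energy and a barrier is counted from the separated molecules, unless something else is named. The climb comes out as a barrier of 14.1 kcal/mol in electronic energy above the separated molecules at ωB97M-V/def2-TZVP//B3LYP-D3(BJ)/def2-SVP in the gas phase.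

Is that the one height of this saddle point, or does it depend on the level? Other levels can be applied to the same structures. Keeping the structures of the saddle point and of the minima on both sides as B3LYP-D3(BJ)/def2-SVP gave them, the barrier in electronic energy above the separated molecules in the gas phase is 10.9 kcal/mol at B3LYP-D3(BJ)/def2-SVP, 16.3 kcal/mol at B3LYP-D3(BJ)/def2-TZVP, 12.8 kcal/mol at M06-2X/6-311+G(d,p), 15.6 kcal/mol at ωB97X-D/6-311+G(d,p) and 14.1 kcal/mol at ωB97M-V/def2-TZVP.

How does each of these levels stand against the one that produced the geometries? With B3LYP-D3(BJ)/def2-SVP as the reference, B3LYP-D3(BJ)/def2-TZVP//B3LYP-D3(BJ)/def2-SVP gives a barrier, counted from the separated molecules, that is 5.4 kcal/mol higher, in electronic energy in the gas phase. Next, with B3LYP-D3(BJ)/def2-SVP as the reference, M06-2X/6-311+G(d,p)//B3LYP-D3(BJ)/def2-SVP gives a barrier, counted from the separated molecules, that is 1.9 kcal/mol higher, in electronic energy in the gas phase. Then, with B3LYP-D3(BJ)/def2-SVP as the reference, ωB97X-D/6-311+G(d,p)//B3LYP-D3(BJ)/def2-SVP gives a barrier, counted from the separated molecules, that is 4.7 kcal/mol higher, in electronic energy in the gas phase.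

What does a continuum around the molecules do to the barrier? Two solvents and two continuum models come into it, each solvent with each model. Going from the gas phase to a conductor-like polarizable continuum model of acetonitrile at B3LYP-D3(BJ)/def2-SVP, in electronic energy, raises the barrier, counted from the separated molecules, by 4.2 kcal/mol. For the same solvent with the second model, going from the gas phase to the SMD (solvation model based on density) continuum model of acetonitrile at B3LYP-D3(BJ)/def2-SVP, in electronic energy, raises the barrier, counted from the separated molecules, by 3.3 kcal/mol. The other solvent comes next, and going from the gas phase to a conductor-like polarizable continuum model of toluene at B3LYP-D3(BJ)/def2-SVP, in electronic energy, raises the barrier, counted from the separated molecules, by 2.3 kcal/mol. With its second model, going from the gas phase to the SMD (solvation model based on density) continuum model of toluene at B3LYP-D3(BJ)/def2-SVP, in electronic energy, raises the barrier, counted from the separated molecules, by 2.1 kcal/mol.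

Where does the step lead? The step has a -10.1 kcal/mol reaction energy in electronic energy between the minima at the two ends of the path at B3LYP-D3(BJ)/def2-SVP in the gas phase. The step shows a -16.6 kcal/mol reaction energy in electronic energy between the minima at the two ends of the path at ωB97M-V/def2-TZVP//B3LYP-D3(BJ)/def2-SVP in the gas phase.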